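`[Pd+:2]([c:5]1cccc(NC(=O)Nc2c(C)cccc2C)c1)(<-[P:4](c1ccccc1-c1ccccc1)(C(C)(C)C)C(C)(C)C)<-[OH:1][B-:3](O)(O)[c:6]1cccs1`

The first aryl group is a phenyl ring bound through C5 directly to Pd2, and it carries a urea arm ending in a dimethylphenyl ring. The second is a thienyl ring bound through C6 to B3.

`[Pd+:2]([c:5]1cccc(NC(=O)Nc2c(C)cccc2C)c1)(<-[P:4](c1ccccc1-c1ccccc1)(C(C)(C)C)C(C)(C)C)<-[OH:1][B-:3](O)(O)[c:6]1cccs1>>[Pd:2]([c:5]1cccc(NC(=O)Nc2c(C)cccc2C)c1)(<-[P:4](c1ccccc1-c1ccccc1)(C(C)(C)C)C(C)(C)C)([c:6]1cccs1)<-[OH:1][B:3](O)O`

At the start, Pd2 holds C5, P4 and O1 and bears a positive charge. B3 holds O1, two further hydroxyl groups and C6, and bears a negative charge, with O1 bridging the two centres. The step is a transmetalation from a bound boronate. C6 leaves B3 for Pd2. P4 belongs to biphenylyl di-tert-butylphosphine. Only this step of the coupling was computed, starting from the bound boronate.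

The forecaster, seeing only the drawing, read the start as effectively a zwitterion, with an open site on Pd2 perhaps partly filled by the distal ring of the phosphine, and judged that charge separation costly in the gas phase. The transfer neutralises it and turns B3 from crowded, anionic and four-coordinate into neutral, planar and three-coordinate, which led the forecaster to a clearly exothermic step. It tempered that view with the weak dative O1 bond in the product, held opposite the strongly donating C5, and with the crowding of the carbon ligands beside the phosphine. For the barrier it counted the electron-rich thienyl ring and the already weakened carbon-boron bond as help, against the strain of the four-membered ring of Pd2, O1, B3 and C6 at the saddle point, the demanding entry of C6 at the site opposite P4, and the rotation that brings the ring in, and it settled on a modest barrier. A downhill step suggested to it a fairly early saddle point, with the Pd2-C6 bond still well above its final length and the C6-B3 bond stretched only moderately.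

Energies are electronic, for the gas phase, and a barrier counts from the starting minimum. OrbMol v2 mimics ωB97M-V/def2-TZVPD; it is a neural network potential and no DFT calculation; only one starting conformer was followed. The calculation gives a barrier of 12.3 kcal/mol. The guess for the barrier, 12.0 kcal/mol, lay 0.3 kcal/mol too low. The step ends 5.6 kcal/mol below where it began. The forecast of -17.0 kcal/mol for end minus start was 11.4 kcal/mol too low. The same saddle point also sets a barrier of 17.9 kcal/mol for the way back. In the first minimum Pd2-C6 is 2.53 Å, at the transition state 2.14 Å, in the second minimum 2.06 Å. The guess for the forming bond at the saddle point, 2.28 Å, lay 0.14 Å too long. C6-B3 is 1.65 Å in the first minimum and 2.01 Å at the transition state. The guess for the breaking bond at the saddle point, 1.82 Å, lay 0.19 Å too short. Around Pd2, C6 faces P4 and O1 faces C5 at the transition state. Pd2-O1 is 2.16 Å in the first minimum and 2.21 Å at the transition state. Pd2-C5 is 1.99 Å at all three points. The angle C5-Pd2-O1 goes from 166° in the first minimum to 164° at the transition state and to 165° in the second minimum. Pd2-P4 moves from 2.28 Å through 2.35 Å at the transition state to 2.42 Å. In the first minimum the sum of the three oxygen-boron-oxygen angles at B3 is 331°, at the transition state 345°, in the second minimum 360°.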